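Begin at the reactant end of the path, before any bond has started to change, with the molecule `[SiH3]C/C=C/c1ccco1`. The step as drawn, with its reacting atoms labelled, is `c1coc(/[CH:6]=[CH:4]/[CH2:5][SiH3:3])c1>>c1coc([C@@H:6]([SiH3:3])[CH:4]=[CH2:5])c1`. The step drawn here, read from left to right, is a 1,3-silyl shift of an allylsilane.

The reactant is a furan with one side chain. The ring has five members, four carbons and one oxygen, and the side chain is attached at a ring carbon next to the oxygen. The chain atom bonded to the ring is C6, which carries one hydrogen and is joined by a double bond to C4. That double bond is drawn trans: the furan ring on C6 and the methylene carbon C5 on C4 stand on opposite sides of it. C4 carries one hydrogen and no other group. C5 carries two hydrogens and the silyl group. The silicon of that group, Si3, bears three hydrogens, and C5 is its one carbon neighbour. Four atoms take part in the change: Si3 and the three chain carbons C5, C4 and C6.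

The product is `[CH2:5]=[CH:4][C@H:6]([SiH3:3])c1ccco1`. Here Si3 has moved from one end of the three-carbon chain to the other. The bond Si3-C6 forms and the bond Si3-C5 breaks. Within the chain, C5-C4 rises to a double bond and C4-C6 drops to a single bond. The silyl group keeps its three hydrogens, and the furan ring keeps its atoms and stays attached to C6.

The substitution at the reacting atoms now reads differently. C6 carries four different groups: the furan ring, the silyl group, one hydrogen and the vinyl group made of C4 and C5. It is drawn as a stereocentre of defined configuration. C5 has become a terminal methylene end with two hydrogens and no silicon. C4 remains the middle atom of the chain, with its one hydrogen. In the reactant the double bond stands directly on the furan ring; in the product C6 stands between the ring and the double bond.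

Energies are electronic, at B3LYP-D3(BJ)/def2-SVP in the gas phase, counted from the minimum at the reactant end of the path; how far a bond has come means the share made of its change in Wiberg bond order between the path's two ends. 48.6 kcal/mol up to the saddle point, +8.1 kcal/mol from end to end of the path. At the saddle point Si3-C6 measures 2.35 Å (bond order 0.23) and Si3-C5 measures 2.42 Å (bond order 0.21). The 146 steps of its class, computed alike, have a median of 51% for how far the two forming and breaking bonds have come at the saddle point, and eight of ten lie between 49% and 53%; here it is 52% on the mean: this step lies at the upper edge of that span, within a point of its end. Up to a reaction energy of +4.1 kcal/mol, their median, these steps make up the less uphill half, with saddle points at a median of 51%; the other half at 52%: within a point of each other: in this class the two halves do not part; this step is of the more uphill half. Beside two other classes computed alike, from the most downhill on, each with its median reaction energy and the median of how far the bonds have come at its saddle points: 229 steps of the kind a 1,3-dipolar cycloaddition of a nitrone to an alkyne: -43.2 kcal/mol, 31%; 216 steps of the kind a four-electron ring opening of a 2H-oxete: -27.6 kcal/mol, 48%; this step's own class, 146 steps: +4.1 kcal/mol, 51%. In 0 of every 100 steps of this step's class the bond that stands in Si3-C6's place is further along at the saddle point than the one in Si3-C5's, in 99 the other way round; in 1 the two are level or no call can be made; in this step Si3-C5 is the further along. Within 2 points of the median of this step's class: there lie eight of ten or more of its steps, and so much a next step of the class has to allow for.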